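The pair to keep in mind, the 4-bromophenyl member first: `Brc1ccc([S@:2]([S:5][CH3:9])=[O:6])cc1>>[CH2:9]=[S:5].Brc1ccc([S:2][OH:6])cc1`, and then the 3-pyridyl member: `c1cncc([S@@:2]([S:5][CH3:9])=[O:6])c1>>[CH2:9]=[S:5].c1cncc([S:2][OH:6])c1`.

The two reactions shown share their class: either one, taken from left to right as drawn, is a syn elimination of a thiosulfinate over five centres, giving a thiocarbonyl compound and a sulfenic acid.

Same in the 4-bromophenyl member and the 3-pyridyl member: the left-hand side is one molecule, a thiosulfinate in which S2 carries O6, S5 and an aromatic ring, S5 carries the methyl carbon C9, and H9 is one of the three hydrogens on C9. The right-hand side is two molecules in each case. One is the thiocarbonyl compound `[CH2:9]=[S:5]`, built on C9 and S5. The other is a sulfenic acid: ring on S2, S2 joined to O6, O6 carrying the former H9. Bond changes, the same for both: H9-O6 forms, H9-C9 breaks, S5-S2 breaks, and C9-S5 rises to a double bond. The sulfur-oxygen link at S2 is drawn double on the left and single on the right. The one changed group is the aromatic ring on S2: 4-bromophenyl in one member, 3-pyridyl in the other. On each side of each reaction that ring sits directly on S2, an atom whose bonds change. The bromine is further off, on the ring carbon opposite the one bonded to S2. The ring nitrogen is further off too, with one ring carbon between it and the carbon bonded to S2.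

Reactants and products keep the structures optimised at B3LYP-D3(BJ)/def2-SVP, at whichever level their energy is computed; for both members the reaction energy is taken between the separate, relaxed molecules of the two sides, right-hand side less left-hand side; which member has the lower, that is the more negative, reaction energy is said only for differences above 1.0 kcal/mol; gas phase and electronic energy are common to the four reaction energies.

At B3LYP-D3(BJ)/def2-SVP, 20.7 kcal/mol is computed as the reaction energy of the 4-bromophenyl member, 19.6 kcal/mol as that of the 3-pyridyl member; the 3-pyridyl member's reaction energy is the lower of the two, by 1.1 kcal/mol.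

The reaction energies at ωB97M-V/def2-TZVP are 26.1 kcal/mol (the 4-bromophenyl member) and 25.4 kcal/mol (the 3-pyridyl member); with a difference of 0.7 kcal/mol no lower member is named.

Subtracting the 4-bromophenyl member's reaction energy from the 3-pyridyl member's gives the energy of a formal exchange: the 3-pyridyl member's reaction forwards, the 4-bromophenyl member's backwards.

Between B3LYP-D3(BJ)/def2-SVP and ωB97M-V/def2-TZVP the shifts in reaction energy are +5.4 kcal/mol for the 4-bromophenyl member, +5.8 kcal/mol for the 3-pyridyl member; the difference was -1.1 kcal/mol and becomes -0.7 kcal/mol: a change of 0.4 kcal/mol.

For 64 pairs from 51 reactions of the class, by size, reaction energies shift by 5.1 kcal/mol in the median and differences change by 1.2 kcal/mol; eight in ten differences change by no more than 2.0 kcal/mol; 52 pairs can be ranked at B3LYP-D3(BJ)/def2-SVP, and at ωB97M-V/def2-TZVP the ranking is unchanged in 40, reversed in none and lost, as too close, in 12; this pair was itself counted.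

Given a further pair from this class, take the difference as it stands at B3LYP-D3(BJ)/def2-SVP and use that value at ωB97M-V/def2-TZVP: eight pairs out of ten stay within 2.0 kcal/mol; the lower member stays the lower in 40 of 52 pairs that can be ranked; for a single reaction energy the median shift is 5.1 kcal/mol, two times the difference's 1.2 kcal/mol or more; the 2.0 kcal/mol reflects how the differences scatter, not how accurate either level is.

The rule, applied to this pair, misses by 0.4 kcal/mol, within the 2.0 kcal/mol allowed; and a ranking is possible at B3LYP-D3(BJ)/def2-SVP (the 3-pyridyl member lower) but not at ωB97M-V/def2-TZVP.

How often such an estimate holds was counted on some computed cases of the class; for further cases it may hold less often.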